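`O=[C:4]=[CH:3]/[CH:6]=[CH:2]\[CH:7]=[CH:8]/C1OCCO1`

Which bonds, from C4 along the chain to C8, have to be made and broken in `O=[C:4]=[CH:3]/[CH:6]=[CH:2]\[CH:7]=[CH:8]/C1OCCO1>>O=[C:4]1[CH:3]=[CH:6][CH:2]=[CH:7][C@H:8]1C1OCCO1`?

The step drawn here, read from left to right, is a six-electron ring closure of a dienylketene to a cyclohexa-2,4-dienone.

What is the reactant? It is an open chain of six carbons. C4 is the ketene carbon, double-bonded to oxygen and to C3. A single bond joins C3 to C6, a double bond joins C6 to C2, a single bond joins C2 to C7, and a double bond joins C7 to C8. The double bond between C6 and C2 is drawn with C3 and C7 on the same side.

What stands at the far end of the chain? C8 carries one hydrogen and a dioxolane ring, five-membered with two oxygen atoms, attached through the ring carbon between those oxygens.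

What does the product contain? C4-C8 forms and closes a six-membered carbocycle of C4, C3, C6, C2, C7 and C8, with C4 as its ketone carbon.

Which bonds change order? C4-C3, C6-C2 and C7-C8 each drop to a single bond, while C3-C6 and C2-C7 each rise to a double bond. In the product, C8 is a stereocentre.

Every structure stays as optimised in the gas phase; a solvent model changes the energy alone; one level serves throughout, B3LYP-D3(BJ)/def2-SVP, and the energies are electronic; barriers are heights above the minimum at the reactant end of the path.

For this step a barrier of 11.3 kcal/mol in the gas phase stands beside one of 11.2 kcal/mol in a conductor-like polarizable continuum model of toluene, and the shift is -0.1 kcal/mol.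

With 67 steps of this class counted, eight of ten shifts lie from -0.3 kcal/mol to -0.1 kcal/mol, around a median of -0.2 kcal/mol; this step belongs to those counted and lies at the upper edge of that span.

As for a further step of this class, take 0.2 kcal/mol off the value in the gas phase, and the result estimates that step's barrier in the conductor-like model of toluene, plus or minus 0.1 kcal/mol, the span's greatest distance from the median; the margin is on the shift alone, not on how true the continuum model is.

With this step's own numbers the rule reads 11.3 kcal/mol less 0.2 kcal/mol, or 11.1 kcal/mol, beside 11.2 kcal/mol computed in the conductor-like model of toluene, and that leaves 0.1 kcal/mol, inside the margin; with nothing taken off the gap would be the same, 0.1 kcal/mol.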